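Let us start with what the forecaster has in front of it. It has the structures, the bonds that change, the level, the medium and the question; it has no number of the calculation. We put the same drawing on the board: `CC(C)(C)/[CH:8]=[CH:9]/[CH2:3][S@@+:1](C)[CH2-:4]>>CC(C)(C)[C@@H:8]([CH2:4][S:1]C)[CH:9]=[CH2:3]`. The step drawn here, read from left to right, is a [2,3]-sigmatropic rearrangement of an allylic sulfonium or ammonium ylide.

Let us read the left side atom by atom. S1 bears a positive formal charge and carries three carbons: a methyl group, the methylene end C4 with its negative formal charge, and C3. From C3 the chain runs to C9, and C9 is double-bonded to C8. C8 carries a hydrogen and the tert-butyl group. On the right side the charges are gone and sulfur is a neutral sulfide, joined to its methyl group and to C4. C4 now leads on to C8, and C3 has become the terminal methylene of a vinyl group on C8. So C8-C4 forms, C3-S1 breaks, C9-C3 rises to a double bond and C8-C9 drops to a single bond. At the transition state the reacting atoms C4, S1, C3, C9 and C8 form a ring of five atoms.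

From these structures the forecaster reasoned that the charge separation of the ylide would collapse into a neutral sulfide. It expected a strongly exothermic step, and it expected the transition state to sit on the reactant side of the path. The forecaster thought the tert-butyl group on C8 would raise the barrier somewhat. A trans alkene should keep that penalty moderate. The barrier should then stand a bit above that of an unsubstituted allyl case. The forecaster expected C3-S1 to be stretched well beyond a normal single bond at the transition state. It expected the tert-butyl group to push the forming C8-C4 contact out to a long distance as well. Those two distances should go with an early transition state.

Now we turn to the calculation, and we begin by agreeing on the terms: the level is ωB97M-V/def2-TZVP//B3LYP-D3(BJ)/def2-SVP in the gas phase, the energies are given in electronic energy and a barrier is counted from the reactant at its lowest located minimum, unless something else is named. How high is the climb from the ylide? The calculation gives a barrier that comes to 7.9 kcal/mol above the reactant at its lowest located minimum, in electronic energy at ωB97M-V/def2-TZVP//B3LYP-D3(BJ)/def2-SVP in the gas phase. The blind forecast of 14.0 kcal/mol for the barrier in electronic energy above the reactant at its lowest located minimum at ωB97M-V/def2-TZVP//B3LYP-D3(BJ)/def2-SVP in the gas phase lies 6.1 kcal/mol over the calculated value. For the step as a whole we have a reaction energy of -50.6 kcal/mol between the reactant and the product, each at its lowest located minimum, in electronic energy at ωB97M-V/def2-TZVP//B3LYP-D3(BJ)/def2-SVP in the gas phase.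

Next we look at the saddle point as a geometry. The optimised structure carries a single imaginary frequency of 162i cm-1. Which of the two drawn bonds carries that motion? C8-C4 makes up 57% of the stretching of the two forming and breaking bonds in the imaginary mode, and C3-S1 makes up 43% of the stretching of the two forming and breaking bonds in the imaginary mode.

We take the bond to sulfur on its own now. Along the path we find C3-S1 at 2.00 Å at the reactant end of the path and C3-S1 at 2.31 Å at the transition state. The forecast of 2.45 Å for C3-S1 is 0.14 Å longer than the calculated value and counts as a hit. Then we go to the other end of the ring, where the new bond closes. Here the path has C8-C4 at 1.54 Å at the product end of the path and C8-C4 at 2.88 Å at the transition state. On this contact, the forecast of 2.45 Å for C8-C4 is 0.43 Å shorter than the calculated value.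

Distances alone leave us short of a measure for each bond, so we need one more convention: the bond orders are of Wiberg's kind, in the IAO basis and the charges are IAO charges, at B3LYP-D3(BJ)/def2-SVP. Let us follow the charges around the ring. Sulfur has S1 with a charge of 0.70 e at the reactant end of the path and S1 with a charge of 0.56 e at the transition state. The methylene end next to it has C4 with a charge of -0.77 e at the reactant end of the path and C4 with a charge of -0.66 e at the transition state. The allyl termini come next, with C3 with a charge of -0.38 e at the reactant end of the path and C3 with a charge of -0.37 e at the transition state. At the far terminus we write C8 with a charge of -0.13 e at the reactant end of the path and C8 with a charge of -0.14 e at the transition state.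

Now we write the bond orders at the saddle point on the board. The two drawn bonds have C8-C4 with a bond order of 0.18 and C3-S1 with a bond order of 0.40. Along the chain and at sulfur we read C9-C3 with a bond order of 1.29, C8-C9 with a bond order of 1.67 and C4-S1 with a bond order of 1.36.

How far has each drawn bond come on its own way? C8-C4 stands at 14% of its change in bond order, and C3-S1 stands at 38% of its change in bond order. C3-S1 is further along than C8-C4 at the transition state, with a synchronicity of 0.53 at the transition state. On average the two forming and breaking bonds stand at 26% of their change in bond order at the transition state. The blind forecast that the transition state would be early holds: the saddle point is early.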